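Trifluoromethoxy member: `O=C1CC[N+:8](=[CH2:3])[N-:9]1.C/[CH:4]=[CH:2]\OC(F)(F)F>>C[C@@H:4]1[N:9]2C(=O)CC[N:8]2[CH2:3][C@@H:2]1OC(F)(F)F`

Cyanomethyl member: `O=C1CC[N+:8](=[CH2:3])[N-:9]1.C/[CH:4]=[CH:2]\CC#N>>C[C@@H:4]1[N:9]2C(=O)CC[N:8]2[CH2:3][C@@H:2]1CC#N`

Read from left to right, both reactions drawn here are of one class: each is a 1,3-dipolar cycloaddition of an azomethine imine to an alkene.

One thing changes between the two drawings: the group on C2, which is trifluoromethoxy in the trifluoromethoxy member and cyanomethyl in the cyanomethyl member. The azomethine imine is the same molecule in both. Its ring has five members: two nitrogens, two methylene carbons and a carbonyl carbon. N8 carries the formal plus charge and is double-bonded to C3, a methylene outside the ring. N9 carries the formal minus charge and is bonded to the carbonyl carbon. The alkene is drawn cis in both members, with a methyl group on C4 and the varied group on C2.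

Two bonds form in both members: C3-C2 and N9-C4. No bond breaks as drawn. C3-N8 drops to a single bond, and C2-C4 drops to a single bond.

Note where the varied group sits: directly on C2, an atom that gains a bond, the one to C3. In the trifluoromethoxy member, an oxygen is attached to C2, and that oxygen carries a carbon with three fluorines. In the cyanomethyl member, a methylene carbon is attached to C2, and that carbon carries the cyano group.

Each product is neutral and bicyclic, with two five-membered rings fused through both nitrogens. The new ring runs through C3, N8, N9, C4 and C2, with the methyl group on C4 and the varied group on C2.

The barriers are given in electronic energy, all of them at B3LYP-D3(BJ)/def2-SVP; a gap is called only where it is larger than 1.0 kcal/mol; a barrier means, for both members, the height above the separated molecules; one set of geometries, from the gas phase, serves both media.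

In the gas phase, the trifluoromethoxy member has a barrier of 5.3 kcal/mol and the cyanomethyl member one of 2.4 kcal/mol, a gap of 2.9 kcal/mol with the cyanomethyl member as the lower.

For the trifluoromethoxy member the barrier in a conductor-like polarizable continuum model of toluene is 7.7 kcal/mol, for the cyanomethyl member it is 5.3 kcal/mol; the gap is 2.4 kcal/mol, and the lower barrier is the cyanomethyl member's.

Between the gas phase and the conductor-like model of toluene the two barriers move by +2.4 kcal/mol (the trifluoromethoxy member) and +2.9 kcal/mol (the cyanomethyl member); the gap, the cyanomethyl member's barrier less the trifluoromethoxy member's, goes from -2.9 kcal/mol to -2.4 kcal/mol: a move of 0.5 kcal/mol.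

For the 94 pairs counted in this class, which 113 reactions make up, the median size of a barrier's move is 2.1 kcal/mol, that of a gap's move 0.4 kcal/mol; 0.7 kcal/mol or less is the move of eight gaps in ten; of the 63 pairs with a called gap in the gas phase the order is the same in the conductor-like model of toluene for 63, the other way round for none and too close to call for none; this pair is among those counted.

Turning to a further pair of the class, the estimate of the gap in the conductor-like model of toluene is the gap in the gas phase, to within 0.7 kcal/mol in eight cases of ten; against a gap's 0.4 kcal/mol, a barrier's own median move is 2.1 kcal/mol: twice as much or more; what is counted is what the change of medium does to a pair's gap, not the error of the continuum model.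

This pair's own move of the gap, 0.5 kcal/mol, lies within the 0.7 kcal/mol that covers eight cases of ten; the order of the two holds, with the cyanomethyl member the lower in the gas phase as in the conductor-like model of toluene.

How often such an estimate holds was counted on some computed cases of the class; for further cases it may hold less often.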